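The question is which bonds change in the step `C1COC([C@@H:7]2[CH:4]=[CH:2][CH:3]=[CH:5]2)O1>>C1COC([C:7]2=[CH:4][CH:2]=[CH:3][CH2:5]2)O1` and how high its barrier is.

C7 carries the hydrogen H7 and a cyclic acetal group. That group is a five-membered ring of two oxygen atoms and three carbons, and its carbon between the two oxygens is the one bonded to C7. C7 is also a member of a second five-membered ring, made of carbons alone: C7, C4, C2, C3 and C5. C7 is the one saturated carbon of this ring. The other four carbons each bear one hydrogen and form a diene, with double bonds C4-C2 and C3-C5 joined by the single bond C2-C3. C4 and C5 are the two ring neighbours of C7.

The drawn product `[CH:2]1=[CH:3][CH2:5][C:7](C2OCCO2)=[CH:4]1` has the same carbon skeleton, and no carbon-carbon bond forms or breaks. Its C7 carries the acetal group and no hydrogen, and its C5 is a methylene carbon that holds the former H7 beside its own hydrogen. So H7 passes from C7 to the neighbouring C5, while C4, the other neighbour of C7, keeps its one hydrogen. H7-C5 forms and H7-C7 breaks. In the ring, C7-C4 rises to a double bond and C2-C3 rises to a double bond, while C4-C2 drops to a single bond and C3-C5 drops to a single bond. The two double bonds of the product are thus C7-C4 and C2-C3, joined by C4-C2, and the acetal group stands on a double-bond carbon, C7. No bond of the acetal group changes as drawn. All of these changes belong to one reaction step, from one minimum over one saddle point to the next minimum. What remains is the height of that saddle point.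

No structure was relaxed in a solvent: each number there rests on single points at the gas-phase geometries and is set against the gas phase; energies are electronic, at B3LYP-D3(BJ)/def2-SVP, the barrier counted from the minimum at the reactant end of the path; 0.5 kcal/mol or less counts as about the same. The calculation finds a barrier of 25.6 kcal/mol in the gas phase for this hydrogen shift. For acetonitrile, the conductor-like model lowers the barrier by 0.3 kcal/mol; SMD lowers it by 0.8 kcal/mol: the first counts as about the same as in the gas phase. For toluene, the conductor-like model lowers the barrier by 0.1 kcal/mol; SMD lowers it by 0.5 kcal/mol: both count as about the same as in the gas phase. In the conductor-like model the barrier comes out about the same in acetonitrile and in toluene: 0.2 kcal/mol apart. By charge is meant the IAO charge. The named atoms are the ring carbons C7, C4, C2, C3 and C5 and the hydrogen H7, and the bonds that change at them are H7-C5, H7-C7, C7-C4, C2-C3, C4-C2 and C3-C5. Signs aside, the named atoms bear 0.20 e more charge at the transition state than at the reactant end of the path. Of every 100 steps computed alike whose named atoms bear over 0.10 e more charge, signs aside, at the transition state, acetonitrile in the conductor-like model lowers the barrier in 64, leaves it about the same in 20 and raises it in 16: this step is one of the 20 with about the same barrier; in SMD acetonitrile lowers this step's barrier.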